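Let us start at the board with what is drawn. The tetrazine `C[c:4]1[n:6][n:2][cH:7][n:10][n:3]1` carries a methyl group on C4 and a hydrogen on C7. Its partner in the methyl member, `[CH2:8]=[C:1](C)C`, has a methylene end at C8 and two methyl groups on C1. In the methylthio member, `[CH2:8]=[C:1](C)SC`, one of those methyl groups is replaced by a methylthio group. That one change sits on C1 itself, an atom that gains a bond. In both members C4-C8 forms and C7-C1 forms, bridging the tetrazine across C4 and C7.

The forecaster reasoned that the barrier would be governed by the pairing of the filled frontier orbital of the alkene with the empty orbital of the tetrazine. It reasoned that a sulfur lone pair would raise that filled orbital much more strongly than a second methyl group. The forecaster judged that the size of the sulfur group and its conjugation in the free alkene would give back only some of that gain. The forecaster concluded that the methylthio member would have the lower barrier, by a clear margin.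

What follows is electronic energy at ωB97M-V/def2-TZVP on geometries from B3LYP-D3(BJ)/def2-SVP in the gas phase wherever nothing else is named, with each barrier counted from the separated molecules. The blind forecast that the methylthio member would have the lower barrier does not hold: the barrier in electronic energy above the separated molecules at ωB97M-V/def2-TZVP//B3LYP-D3(BJ)/def2-SVP in the gas phase for the methyl member, 14.0 kcal/mol, is lower than that for the methylthio member, 15.9 kcal/mol. As for the size of the gap, the blind forecast of 4.0 kcal/mol for the gap by which the methylthio member would lie below the other, both barriers taken in electronic energy above the separated molecules at ωB97M-V/def2-TZVP//B3LYP-D3(BJ)/def2-SVP in the gas phase, came out 5.9 kcal/mol too large. From the methyl member to the methylthio member, the barrier in electronic energy above the separated molecules at ωB97M-V/def2-TZVP//B3LYP-D3(BJ)/def2-SVP in the gas phase of the methylthio member lies 1.9 kcal/mol above that of the methyl member.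

Now we go to each transition state and take the bonds in turn. The bond orders are of Wiberg's kind, in the IAO basis and the charges are IAO charges, at B3LYP-D3(BJ)/def2-SVP. Our change sits on C1, which puts C7-C1 on the board, and C4-C8 with it. At the transition state of the methylthio member, C4-C8 is further along than C7-C1. How evenly do the new bonds grow in each member? The synchronicity at the transition state of the methylthio member, 0.73, is smaller than that at the transition state of the methyl member, 0.91. The two members are about the same in the mean share of their change in bond order that the two forming bonds have made, the charge on C4 and the charge on C7, all at the transition state.

Now the two alkene carbons. On C1, the atom that carries the change, the charge on C1 at the transition state of the methylthio member, -0.05 e, is more negative than that at the transition state of the methyl member, 0.07 e. At the methylene end, the methyl member shows -0.27 e on C8 at the transition state of the methyl member, and the methylthio member shows -0.29 e on C8 at the transition state of the methylthio member.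

Where does the step end? The reaction energy in electronic energy between the separate, relaxed molecules of the two sides at ωB97M-V/def2-TZVP//B3LYP-D3(BJ)/def2-SVP in the gas phase for the methylthio member, -21.3 kcal/mol, is higher than that for the methyl member, -24.7 kcal/mol. We finish with a second pair of barriers, and the barrier in electronic energy above the separated molecules at B3LYP-D3(BJ)/def2-SVP in the gas phase for the methyl member, 9.8 kcal/mol, and that for the methylthio member, 10.3 kcal/mol, are about the same.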